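`c1cc(-c2ccoc2)[n:8][c:4]([N:2]=[N+:6]=[N-:5])c1>>c1cc(-c2ccoc2)[n:8]2[n:5][n:6][n:2][c:4]2c1`

`COc1ccc[c:4]([N:2]=[N+:6]=[N-:5])[n:8]1>>COc1ccc[c:4]2[n:2][n:6][n:5][n:8]12`

As drawn, from left to right, either reaction is an azide-tetrazole ring closure.

One group is the single change between the two structures: the 3-furyl member carries a furan ring, joined through one of its carbons, at the spot where the methoxy member carries a methoxy group, joined through its oxygen. Each molecule is a pyridine ring bearing that group and an azide chain. The chain is attached to C4 through N2 and runs on through N6 to N5, its free end. C4 is bonded to the ring nitrogen N8. In both reactions N8-N5 forms, closing the chain back onto the ring, and no bond breaks as drawn. C4-N2 gains double-bond character. The formal charges of the azide, plus on N6 and minus on N5, are gone in the products. The changed group sits on the ring carbon on the far side of N8 from C4: next to N8, the atom that gains a bond, and on no reacting atom itself. Each product is a tetrazole fused to the pyridine ring, with N8 shared by both rings and the furan ring or the methoxy group still in its place. The new ring has five members, four nitrogens and one carbon.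

The zero of both barriers is the reactant at its lowest located minimum; a gap is called only where it is larger than 1.0 kcal/mol; no structure is optimised anew for the other kind of energy: geometries and harmonic frequencies are those of B3LYP-D3(BJ)/def2-SVP; the numbers compared are barriers at B3LYP-D3(BJ)/def2-SVP in the gas phase; for the free energies every molecule counts as an ideal gas at 1 atm and 298.15 K. The 3-furyl member comes to a barrier of 19.6 kcal/mol in electronic energy, the methoxy member to one of 23.6 kcal/mol; between the two lies a gap of 4.0 kcal/mol, the 3-furyl member being the lower. For the 3-furyl member the barrier in free energy is 20.1 kcal/mol, for the methoxy member it is 24.0 kcal/mol: the 3-furyl member has the lower barrier, by 3.9 kcal/mol. The change from electronic energy to free energy moves the 3-furyl member's barrier by +0.5 kcal/mol and the methoxy member's by +0.4 kcal/mol; with its sign, as the methoxy member's barrier less the 3-furyl member's, the gap reads +4.0 kcal/mol and then +3.9 kcal/mol: a move of 0.1 kcal/mol. Taking the counted pairs of the class together, 442 pairs of 386 reactions, by size, the median move is 0.3 kcal/mol for a barrier and 0.1 kcal/mol for a gap, and eight gaps of ten move by 0.3 kcal/mol or less; of the 85 pairs whose gap is called in electronic energy, the order in free energy is the same in 82, the reverse in none and too close to call in 3; this pair is one of those counted. With a further pair of the class in view, carry the gap over from electronic energy to free energy unchanged and allow 0.3 kcal/mol, which covers eight cases of ten; a single barrier is another matter: its median move, 0.3 kcal/mol, is at least twice the gap's, 0.1 kcal/mol; these numbers leave aside how near the harmonic treatment comes to the truth. This pair's gap moves by 0.1 kcal/mol, within the allowance of 0.3 kcal/mol; the order of the two holds, with the 3-furyl member the lower in electronic energy as in free energy.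

How often such an estimate holds was counted on some computed cases of the class; for further cases it may hold less often.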